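`COc1cccc([C:4]2=[CH:2][C:6](=O)[C@H:5]2OC)c1`

The bond that has to break is C6-C5, and C6-C2, C4-C5 and C2-C4 are those that change between single and double in the reaction as drawn: `COc1cccc([C:4]2=[CH:2][C:6](=O)[C@H:5]2OC)c1>>COc1cccc(/[C:4]([CH:2]=[C:6]=O)=[CH:5]\OC)c1`. The step drawn here, read from left to right, is an electrocyclic ring opening of a cyclobutenone to a vinylketene. On the left stands a four-membered carbocycle with one ketone and one ring double bond. In it, C6 is the carbonyl carbon, bonded to C2 and C5. C2 carries one hydrogen and is double-bonded to C4. C4 carries an aryl ring, a phenyl group with a methoxy group meta to the point of attachment, and is singly bonded to C5. C5 is a stereocentre, bearing a hydrogen and a second methoxy group beside its two ring bonds. On the right stands an open chain that runs from the ketene oxygen through C6 and C2 to C4 and ends at C5. The product side has no bond between atoms that were unconnected in the reactant. C6-C5 is gone. C6-C2 rises to a double bond, and C6 then carries two double bonds, one to C2 and one to its oxygen. C4-C5 rises to a double bond, and C2-C4 drops to a single bond. C5 is now an alkene carbon and no longer a stereocentre. Across C4-C5 the product is drawn with a fixed geometry: the methoxy group on C5 and the aryl ring on C4 share one side, the hydrogen on C5 and C2 the other. The energies are electronic, in the gas phase; by reaction energy is meant the difference between the reactant and the product, each at its lowest located minimum; one set of geometries, optimised at B3LYP-D3(BJ)/def2-SVP, serves both levels. From M06-2X/def2-TZVP to ωB97M-V/def2-TZVP this step's reaction energy goes from -0.2 kcal/mol to 2.2 kcal/mol: a shift of +2.4 kcal/mol; the two levels give the reaction energy opposite signs. For this class (919 counted steps), shifts run from +2.0 kcal/mol to +3.1 kcal/mol in eight cases of ten, with a median of +2.5 kcal/mol; this step, one of those counted, lies inside that span. With a further step of this class in hand, add 2.5 kcal/mol to its reaction energy at M06-2X/def2-TZVP to estimate the one at ωB97M-V/def2-TZVP, give or take 0.6 kcal/mol, that span's farthest reach from its median; that margin is on the change of level alone. Applied to this step, the rule turns -0.2 kcal/mol into 2.3 kcal/mol (plus 2.5 kcal/mol), where ωB97M-V/def2-TZVP gives 2.2 kcal/mol, 0.1 kcal/mol away, inside the margin.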